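On seeing `C=[C:8]([NH2:1])[N:6](C)[N:7]=O`, the forecaster thought of a four-centre transfer that hands the nitroso group from the methylated nitrogen to the amino nitrogen. As drawn, the amino nitrogen N1 sits on C8, C8 is bonded to N6, and N6 carries a methyl group and the nitroso nitrogen N7. The products are `C=[C:8]=[N:6]C` and `O=[N:7][NH2:1]`. To reach them, C8-N1 breaks, N6-N7 breaks, and N1-N7 forms; the four reacting atoms N1, C8, N6 and N7 make up a ring of four atoms at the saddle point.

The forecaster pictured the lone pair on N1 reaching for N7. It reasoned that the lone pair on N6 would be freed as the link to the nitroso group stretched, and that this pair would feed into the cumulated double bond to C8 while the amino group departed. The forecaster argued that such lone-pair assistance should spare the step the orbital penalty of a true four-electron shift, but that the tight ring would still cost energy. The barrier was therefore expected to lie beyond easy thermal reach yet under that of an unassisted forbidden shift. The forecaster judged the reactant to be a well stabilised conjugated enamine and the products to be poorer in stabilisation. From this it inferred that the step would cost energy and that the transition state would come late. The forecaster expected the carbon-nitrogen bond to the amino group to be stretched a good way at that point, and it guessed that the new nitrogen-nitrogen bond would be somewhat shorter than the breaking one.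

The geometry comes first. The optimised reactant has C8-N1 at 1.38 Å at the reactant end of the path, and the saddle point shows C8-N1 at 1.88 Å at the transition state. For this breaking bond, the forecast of 1.98 Å for C8-N1 is 0.10 Å longer than the calculated value and counts as a hit. The bond to the nitroso nitrogen is found as N1-N7 at 1.70 Å, on the way to N1-N7 at 1.32 Å at the product end of the path. The blind forecast of 1.82 Å for N1-N7 at the transition state is 0.12 Å longer than the calculated value and counts as a hit. The third bond of the ring starts as N6-N7 at 1.34 Å at the reactant end of the path and appears as N6-N7 at 2.25 Å at the transition state. The stationary point carries a single imaginary frequency of 592i cm-1, and C8-N1 makes up 80% of the stretching of the three forming and breaking bonds in the imaginary mode.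

How far has each bond come? A convention is needed here: by bond order is meant the Wiberg bond order in the IAO basis, by charge the IAO charge, at B3LYP-D3(BJ)/def2-SVP. On this measure N1-N7 has made 55% of its change in bond order at the transition state, and C8-N1 has made 62% of its change in bond order. For the bond to the methylated nitrogen, N6-N7 has made 81% of its change in bond order. Across the ring, the three forming and breaking bonds have made 66% of their change in bond order on average. Where the saddle point lies along the path is then settled: the blind forecast that the transition state would be late holds: this is a late transition state.

The energies remain, and their convention is this: barriers are counted from the minimum at the reactant end of the path; unless something else is named they are given in electronic energy, in the gas phase, at ωB97M-V/def2-TZVP//B3LYP-D3(BJ)/def2-SVP. Between the two ends of the path the calculation finds a reaction energy in electronic energy between the minima at the two ends of the path at ωB97M-V/def2-TZVP//B3LYP-D3(BJ)/def2-SVP in the gas phase that comes to 26.2 kcal/mol. The climb to the four-membered saddle point comes out as a barrier in electronic energy above the minimum at the reactant end of the path at ωB97M-V/def2-TZVP//B3LYP-D3(BJ)/def2-SVP in the gas phase that comes to 77.5 kcal/mol. Set against that number, the blind forecast of 43.0 kcal/mol for the barrier in electronic energy above the minimum at the reactant end of the path at ωB97M-V/def2-TZVP//B3LYP-D3(BJ)/def2-SVP in the gas phase lies 34.5 kcal/mol under the calculated value.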